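`C[c:1]1[n:4][n:5][n:6](-c2ccccc2F)[n:7]1`

Notes for later, tetrazole step. C1 carries a methyl group and sits in the five-membered ring between N4 and N7. N6 carries a fluorophenyl group, with the fluorine on the arene carbon next to the attachment point, and N6 sits between N5 and N7. N4, N5 and N7 bear no substituent. The reaction as drawn: `C[c:1]1[n:4][n:5][n:6](-c2ccccc2F)[n:7]1>>C[C:1]#[N+:7][N-:6]c1ccccc1F.[N:4]#[N:5]`. As drawn, from left to right, this step is a loss of dinitrogen from a 2-substituted tetrazole to a nitrile imine. Two bonds break, C1-N4 and N6-N5. N4 and N5 leave as dinitrogen, drawn with a triple bond, and C1-N7 is drawn as a triple bond on the product side too.

From the structures the forecaster reasoned that the cost would lie in opening the ring and forcing two ring bonds apart. It thought the methyl group on C1 would do little. The forecaster expected the fluorophenyl group on N6 to help somewhat by taking up negative charge. It thought the release of dinitrogen would pull the barrier down. The forecaster judged that C1-N4 would be the more polarized of the two ring bonds and mistook it for the weaker one, which in such a tetrazole is the N-N bond, N6-N5. On that premise C1-N4 should stretch first, and N6-N5 should give way afterwards. The forecaster argued that the pull of dinitrogen should bring the transition state forward, but that disrupting the ring should hold it back. The transition state should then sit near the middle of the path. The forecaster pictured a single saddle with a continuous descent to the separated products, so the path should run in one stage.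

Conventions for the numbers: unless something else is named, an energy here is an electronic energy at B3LYP-D3(BJ)/def2-SVP in the gas phase and a barrier is counted from the minimum at the reactant end of the path. One more for the bonds: by bond order is meant the Wiberg bond order in the IAO basis.

Start with C1-N4 and N6-N5 on the computed path: once 26% of the stretch of the path in which the bonds change lies behind, the electronic energy at B3LYP-D3(BJ)/def2-SVP in the gas phase has come to 25.2 kcal/mol above the minimum at the reactant end of the path; C1-N4 measures 1.40 Å (bond order 1.13), N6-N5 measures 1.83 Å (0.71).

Do these two bonds change together or one after the other? The blind forecast that C1-N4 would change before N6-N5 along the path does not hold: along the path N6-N5 changes before C1-N4. On the stretch itself, N6-N5 has made half of its change by 32% of the stretch of the path in which the bonds change, and C1-N4 has made half of its change by 54% of that stretch.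

Where does the transition state lie? The transition state is reached at 59% of that stretch. The blind forecast that the transition state would be central does not hold: judged by how far the bond changes have come at the transition state, 67% on average (under 40% early, over 60% late), the transition state is late; the per cent of the stretch says where it lies on the way, which is another measure.

How many stages does the path have? The blind forecast that the path would run in one stage holds: the path runs in one stage.

How high is the saddle? The calculation gives a barrier that comes to 44.0 kcal/mol in electronic energy above the minimum at the reactant end of the path at ωB97M-V/def2-TZVP//B3LYP-D3(BJ)/def2-SVP in the gas phase. The path itself carries a barrier that comes to 35.9 kcal/mol in electronic energy above the minimum at the reactant end of the path at B3LYP-D3(BJ)/def2-SVP in the gas phase. The blind forecast of 38.0 kcal/mol for the barrier in electronic energy above the minimum at the reactant end of the path at B3LYP-D3(BJ)/def2-SVP in the gas phase turned out 2.1 kcal/mol too high.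

Now back to C1-N4 and N6-N5: once 99% of the stretch of the path in which the bonds change lies behind, the electronic energy at B3LYP-D3(BJ)/def2-SVP in the gas phase has come to 22.5 kcal/mol above the minimum at the reactant end of the path; C1-N4 measures 2.43 Å (bond order 0.07), N6-N5 measures 2.50 Å (0.07). The point at 99% of that stretch is not the path's end: its energy stands 7.9 kcal/mol above the minimum at the product end of the path. In the calculation the step carries a 14.6 kcal/mol reaction energy in electronic energy between the minima at the two ends of the path at B3LYP-D3(BJ)/def2-SVP in the gas phase.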